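`C[Si](C)(C)[N:2]=[N+:4]=[N-:6].C[C:5]#[C:8]Br`

Student: When the silyl azide meets the bromoalkyne, how do the two new bonds come about, and where does the top of the barrier lie?

Tutor: Begin with the ring of atoms in which the bonds change. It has five members: N2, N4 and N6 from the azide, C5 and C8 from the alkyne. The azide is `C[Si](C)(C)[N:2]=[N+:4]=[N-:6]`. N2 carries the trimethylsilyl group, N4 is the middle nitrogen with the formal positive charge, and N6 is the terminal nitrogen with the formal negative charge. The alkyne is `C[C:5]#[C:8]Br`. C5 bears the methyl group and C8 bears the bromine. The product is `C[Si](C)(C)[n:2]1[n:4][n:6][c:8](Br)[c:5]1C`, a triazole ring in which the silyl-bearing nitrogen is joined to the methyl-bearing carbon and the terminal nitrogen is joined to the bromine-bearing carbon.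

Read off what must happen. Two bonds form: N2-C5 forms and N6-C8 forms. The triple bond of the alkyne gives up part of its multiple character to the ring, and the nitrogen chain is redrawn as well. These are the bonds inside each partner, and I leave them aside here; the two new bonds are the ones to watch.

That leaves three questions. How high is the climb? Where on the way from reactants to product does the transition state lie? And how do the two new bonds stand against each other there?

Two conventions are needed for the walk along the path. On energies, what follows is electronic energy at B3LYP-D3(BJ)/def2-SVP in the gas phase wherever nothing else is named, with each barrier counted from the complex of the two partners. On bonding, the bond orders are of Wiberg's kind, in the IAO basis.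

As to the shape of the whole journey, the path has a single stage. Now go to the top of the energy profile and look at the two gaps between nitrogen and carbon: at 31% of the stretch of the path in which the bonds change the electronic energy at B3LYP-D3(BJ)/def2-SVP in the gas phase is 25.9 kcal/mol above the complex of the two partners, with N2-C5 at 2.21 Å (bond order 0.28), N6-C8 at 2.16 Å (0.30). This is the saddle point itself, and judged by how far the bond changes have come, the transition state is early. For your question on the two bonds against each other, at the transition state, N6-C8 and N2-C5 are about equally far along.

The height of this point is the barrier of the step, and the calculation gives a barrier in electronic energy above the complex of the two partners at B3LYP-D3(BJ)/def2-SVP in the gas phase that comes to 25.9 kcal/mol. On the same geometries, a second method yields a barrier in electronic energy above the complex of the two partners at ωB97M-V/def2-TZVP//B3LYP-D3(BJ)/def2-SVP in the gas phase that comes to 29.0 kcal/mol.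

What is left is the product end of the path. Look once again at the same two distances and their bond orders, and at where the energy now stands relative to the complex. Close to the end of the stretch, the five atoms have become the ring of the triazole: at 96% of the stretch of the path in which the bonds change the electronic energy at B3LYP-D3(BJ)/def2-SVP in the gas phase is 39.1 kcal/mol below the complex of the two partners, with N2-C5 at 1.52 Å (bond order 1.13), N6-C8 at 1.42 Å (1.24).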